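In the reaction `CC(C)(C)OC(=O)[CH:9]=[N+:1]=[N-:7].c1coc([C:2]#[CH:5])n1>>CC(C)(C)OC(=O)[C@H:9]1[N:1]=[N:7][C:2](c2ncco2)=[CH:5]1`, C9 of the diazo compound bears a hydrogen and a tert-butyl ester group and is bonded to N1, which in turn is bonded to the terminal nitrogen N7. The alkyne contributes C2, which bears an oxazole ring through the ring carbon between its oxygen and its nitrogen, and C5, which bears a hydrogen. Two bonds must form, C9-C5 and N7-C2, and they close a ring of five atoms in the product: C9, N1, N7, C2 and C5. C9-N1 drops to a single bond, and C5-C2 drops to a double bond. C9 keeps its hydrogen and its ester group and becomes a stereocentre.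

The step drawn here, read from left to right, is a 1,3-dipolar cycloaddition of a diazo compound to an alkyne.

The saddle point and the minima on both sides were optimised at B3LYP-D3(BJ)/def2-SVP in the gas phase, and every other level here is a single point on those geometries. At the saddle point the reacting atoms form a ring of five atoms, and the carbonyl group on C9 is s-trans, with its oxygen on the side of its bond to C9 away from the double bond C9-N1. How high is the barrier at the geometry's own level, and what do the other levels give on these structures? What reaction energy belongs to each level?

Unless something else is named, barriers are counted from the separated molecules and given in electronic energy, in the gas phase, at B3LYP-D3(BJ)/def2-SVP. The geometry's own level gives the step a 12.6 kcal/mol barrier at B3LYP-D3(BJ)/def2-SVP in the gas phase, in electronic energy, above the separated molecules. Next comes a 21.0 kcal/mol barrier at B3LYP/def2-SVP//B3LYP-D3(BJ)/def2-SVP in the gas phase, in electronic energy, above the separated molecules. A change of basis set gives an 11.3 kcal/mol barrier at B3LYP-D3(BJ)/6-31G(d)//B3LYP-D3(BJ)/def2-SVP in the gas phase, in electronic energy, above the separated molecules, and a further basis set gives a 16.2 kcal/mol barrier at B3LYP-D3(BJ)/def2-TZVP//B3LYP-D3(BJ)/def2-SVP in the gas phase, in electronic energy, above the separated molecules. The remaining level gives a 17.4 kcal/mol barrier at ωB97X-D/6-311+G(d,p)//B3LYP-D3(BJ)/def2-SVP in the gas phase, in electronic energy, above the separated molecules.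

Now the reaction energies. The geometry's own level gives a -48.1 kcal/mol reaction energy at B3LYP-D3(BJ)/def2-SVP in the gas phase, in electronic energy, between the separate, relaxed molecules of the two sides. Next comes a -41.9 kcal/mol reaction energy at B3LYP/def2-SVP//B3LYP-D3(BJ)/def2-SVP in the gas phase, in electronic energy, between the separate, relaxed molecules of the two sides. The two further basis sets give a -51.6 kcal/mol reaction energy at B3LYP-D3(BJ)/6-31G(d)//B3LYP-D3(BJ)/def2-SVP in the gas phase, in electronic energy, between the separate, relaxed molecules of the two sides and a -42.6 kcal/mol reaction energy at B3LYP-D3(BJ)/def2-TZVP//B3LYP-D3(BJ)/def2-SVP in the gas phase, in electronic energy, between the separate, relaxed molecules of the two sides. The remaining level gives a -50.9 kcal/mol reaction energy at ωB97X-D/6-311+G(d,p)//B3LYP-D3(BJ)/def2-SVP in the gas phase, in electronic energy, between the separate, relaxed molecules of the two sides.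

How far does each barrier stand from the one at the geometry's own level? The dispersion term has a figure of its own: at B3LYP-D3(BJ)/def2-SVP, in electronic energy, the D3(BJ) dispersion term lowers the barrier, counted from the separated molecules, by 8.4 kcal/mol. For the first of the other basis sets, with B3LYP-D3(BJ)/def2-SVP as the reference, B3LYP-D3(BJ)/6-31G(d)//B3LYP-D3(BJ)/def2-SVP gives a barrier, counted from the separated molecules, that is 1.3 kcal/mol lower, in electronic energy in the gas phase. For the second, with B3LYP-D3(BJ)/def2-SVP as the reference, B3LYP-D3(BJ)/def2-TZVP//B3LYP-D3(BJ)/def2-SVP gives a barrier, counted from the separated molecules, that is 3.6 kcal/mol higher, in electronic energy in the gas phase. Finally, with B3LYP-D3(BJ)/def2-SVP as the reference, ωB97X-D/6-311+G(d,p)//B3LYP-D3(BJ)/def2-SVP gives a barrier, counted from the separated molecules, that is 4.8 kcal/mol higher, in electronic energy in the gas phase.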